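Take the step from its drawing, group by group: `CC(C)(C)C[CH:3]=[O+:8][BH3-:5]>>CC(C)(C)C[CH2:3][O:8][BH2:5]`. As drawn, from left to right, this step is a hydride shift from boron to carbon in the Lewis adduct of a borane and a carbonyl compound. What sits at the reacting atoms on the left? C3 carries one hydrogen and a methylene group, and that methylene group leads on to a carbon with three methyl groups. O8 stands between C3 and B5, with a double bond to C3 and a formal positive charge. B5 carries three hydrogens, H5 among them, and a formal negative charge. You are looking at an aldehyde with a borane bound at its oxygen. And on the right? You see a neutral alkoxyborane, with B5 holding two hydrogens and O8. Which bond is new? H5-C3 forms. Which bond is gone? B5-H5 breaks. The C3-O8 bond drops to a single bond, and C3 now carries two hydrogens, the former H5 one of them. Electronic energies in the gas phase are used throughout; each reaction energy is taken between the reactant and the product, each at its lowest located minimum; one set of geometries, optimised at B3LYP-D3(BJ)/def2-SVP, serves both levels. This step's reaction energy is -36.0 kcal/mol at B3LYP-D3(BJ)/def2-SVP and -35.1 kcal/mol at B3LYP-D3(BJ)/def2-TZVP, a shift of +0.9 kcal/mol. Over 253 counted steps of this class, shifts run from +0.3 kcal/mol to +1.5 kcal/mol in eight cases of ten, with a median of +1.1 kcal/mol; this step, one of those counted, lies inside that span. Given a further step of the class, add 1.1 kcal/mol to its reaction energy at B3LYP-D3(BJ)/def2-SVP to estimate the one at B3LYP-D3(BJ)/def2-TZVP, give or take 0.8 kcal/mol, that span's farthest reach from its median; the margin is on the shift between the two levels alone, not on how accurate either level is. For this step the rule yields -36.0 kcal/mol plus 1.1 kcal/mol, that is -34.9 kcal/mol; at B3LYP-D3(BJ)/def2-TZVP the calculation gives -35.1 kcal/mol; 0.2 kcal/mol apart, inside the margin.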